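`CC(=O)O[C:6]1=[CH:3][CH2:4][C:7](=O)[O:2][C@@H:1]1C>>CC(=O)O/[C:6]([CH:3]=[CH2:4])=[CH:1]\C.O=[C:7]=[O:2]`

`CC(C)[C:6]1=[CH:3][CH2:4][C:7](=O)[O:2][C@H:1]1C>>CC(C)/[C:6]([CH:3]=[CH2:4])=[CH:1]\C.O=[C:7]=[O:2]`

The two reactions shown share their class: either one, taken from left to right as drawn, is a retro-hetero-Diels-Alder loss of carbon dioxide from a 3,6-dihydro-2-pyranone to a diene.

The single change between the two structures is the group on C6: an acetoxy group, bound through its ester oxygen, in the acetoxy member, and an isopropyl group, bound through its central carbon, in the isopropyl member. In each reaction the left-hand side is one molecule with a six-membered ring, made up of five carbon atoms and one oxygen atom. That ring carries a carbonyl oxygen on C7 and a methyl group on C1, and it has a double bond between C3 and C6. The right-hand side is two molecules: carbon dioxide, which holds C7 and O2, and an open-chain diene with the carbon chain C4, C3, C6, C1. Two bonds of the left-hand side are gone on the right, C4-C7 and C1-O2, so the ring is open. C3-C6 drops to a single bond. C4-C3 rises to a double bond, C6-C1 rises to a double bond, and O2-C7 rises to a double bond. Every bond of the right-hand side joins atoms already bonded on the left-hand side. On each side the varied group stands on C6, an atom whose bonds change, next to C3 and to C1 of the broken C1-O2. Neither atom of C4-C7 is bonded to C6.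

Either member's reaction energy is a difference between the separate, relaxed molecules of the two sides: right-hand side less left-hand side; at neither level is a structure relaxed again: reactants and products stand as optimised at B3LYP-D3(BJ)/def2-SVP; reaction energies are ranked with their signs, the more negative being the lower, and not ranked at 1.0 kcal/mol or less apart; the four reaction energies are electronic energies, computed for the gas phase.

The acetoxy member has a reaction energy of 1.5 kcal/mol at B3LYP-D3(BJ)/def2-SVP, the isopropyl member one of 7.3 kcal/mol, so that the acetoxy member lies 5.8 kcal/mol lower.

At B3LYP-D3(BJ)/def2-TZVP the acetoxy member shows a reaction energy of -5.4 kcal/mol, the isopropyl member one of 1.2 kcal/mol: the acetoxy member is lower in reaction energy by 6.6 kcal/mol.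

On paper, the isopropyl member's reaction forwards and the acetoxy member's backwards add up to an exchange, whose energy is the isopropyl member's reaction energy less the acetoxy member's.

The shifts from B3LYP-D3(BJ)/def2-SVP to B3LYP-D3(BJ)/def2-TZVP are -6.9 kcal/mol (the acetoxy member) and -6.1 kcal/mol (the isopropyl member); the difference reads +5.8 kcal/mol at B3LYP-D3(BJ)/def2-SVP and +6.6 kcal/mol at B3LYP-D3(BJ)/def2-TZVP and so changes by 0.8 kcal/mol.

In this class, where 388 pairs of 307 reactions are counted, a reaction energy shifts by 6.6 kcal/mol in the median, a difference by 0.3 kcal/mol (sizes only); eight in ten differences change by 0.8 kcal/mol at most; of 286 pairs with a lower member at B3LYP-D3(BJ)/def2-SVP, that member is still the lower at B3LYP-D3(BJ)/def2-TZVP in 260, the other one in none, and the call is too close in 26; this pair is one of the pairs counted for the class.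

If a pair is a new one of this class, estimate the difference at B3LYP-D3(BJ)/def2-TZVP by the one at B3LYP-D3(BJ)/def2-SVP; eight times out of ten the two lie within 0.8 kcal/mol; of the 286 ranked pairs the ranking survives in 260; a difference changes by 0.3 kcal/mol in the median, a reaction energy on its own shifts by 6.6 kcal/mol: at least twice as much; agreement between the two settings is counted; the accuracy of either level is a separate matter.

Carried over unchanged, this pair's difference would be off by 0.8 kcal/mol, within the 0.8 kcal/mol allowed; at B3LYP-D3(BJ)/def2-SVP as at B3LYP-D3(BJ)/def2-TZVP, the lower reaction energy belongs to the acetoxy member.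

How often such an estimate holds was counted on some computed cases of the class; for further cases it may hold less often.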